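Which groups sit on the reacting atoms of `Cl[C:1]#[N+:3][N-:7]c1ccccc1.C1C[C:5](=[O:9])C1>>Cl[C:1]1=[N:3][N:7](c2ccccc2)[C:5]2(CCC2)[O:9]1`? In the chain C1, N3, N7, chlorine is the one substituent on C1 and a phenyl group is the one substituent on N7, with N3 bare between them. In the other reactant, C5 is the carbonyl carbon of cyclobutanone, O9 is its oxygen, and the two remaining bonds of C5 go to methylene groups of the four-membered ring.

What do the formal charges on the chain look like? As drawn, C1 is triple-bonded to N3, N3 carries a formal plus charge and N7 a formal minus charge, and N3 and N7 are joined by a single bond. The chain has no hydrogen on any of its three atoms, and the ketone has none on C5 or O9.

Which atoms of the two reactants end up bonded? The product as drawn joins C1 to O9 and N7 to C5, so the two ends of the chain attach to the two ends of the carbonyl group. C1-O9 forms and N7-C5 forms, and these are the two new bonds of the step.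

What becomes of the multiple bonds? C1-N3 drops to a double bond, and O9-C5 drops to a single bond. The chlorine stays on C1, the phenyl group stays on N7, and no atom leaves.

What ring system results? The product holds a five-membered ring of C1, N3, N7, C5 and O9. C5 is shared with the four-membered ring, so the two rings meet at that one carbon.

What shape do the reacting atoms take at the saddle point? There they form a ring of five atoms.

Each number in a solvent rests on single points at the gas-phase geometries, in electronic energy at B3LYP-D3(BJ)/def2-SVP, and is set against the gas phase; the barrier is counted from the complex of the two partners; up to 0.5 kcal/mol counts as about the same. For this step the calculation finds a barrier of 13.0 kcal/mol in the gas phase.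

Acetonitrile raises the barrier by 1.0 kcal/mol in the conductor-like model and raises it by 0.6 kcal/mol in SMD. Toluene raises the barrier by 0.5 kcal/mol in the conductor-like model and leaves it unchanged to the tenth of a kcal/mol in SMD: both count as about the same as in the gas phase. Acetonitrile and toluene leave the barrier about where the other does, 0.5 kcal/mol apart, both in the conductor-like model.

Charges are IAO charges. The labelled atoms are C1, N3 and N7 of the chain and C5 and O9 of the carbonyl group, and at them C1-O9 and N7-C5 form, C1-N3 drops to a double bond and O9-C5 drops to a single bond. The labelled atoms bear 0.20 e less charge, whatever its sign, at the transition state than at the reactant end of the path. In every 100 steps computed alike whose labelled atoms bear over 0.10 e less charge, signs aside, at the transition state, acetonitrile in the conductor-like model lowers the barrier in 31, raises it in 34 and leaves it about the same in 35: this step belongs to the 34 with the higher barrier; in SMD acetonitrile raises this step's barrier.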